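Which groups sit on or next to the reacting atoms? The reaction as drawn is `CC[CH:5]=[N+:2]=[N-:7].COC(=O)[C:4]#[C:3]C(F)(F)F>>CC[C@@H:5]1[N:2]=[N:7][C:3](C(F)(F)F)=[C:4]1C(=O)OC`. As drawn, from left to right, this step is a 1,3-dipolar cycloaddition of a diazo compound to an alkyne.

What does the diazo compound carry? C5 bears one hydrogen and an ethyl group. A double bond joins C5 to N2, and a second double bond joins N2 to the terminal nitrogen N7. N2 has a formal positive charge and N7 a formal negative charge.

What does the alkyne carry? Its triple bond joins C4 and C3. C4 bears a methyl ester, attached through the carbonyl carbon, and C3 bears a trifluoromethyl group. Neither alkyne carbon bears a hydrogen.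

Which ends meet? As labelled, C5 joins the ester-bearing C4, and the terminal N7 joins C3, the carbon with the trifluoromethyl group. So two bonds form, C5-C4 and N7-C3, and no bond is lost.

What becomes of the bonds already present? C5-N2 drops to a single bond, and C4-C3 drops to a double bond. N2 and N7 are joined by a bond drawn double in the diazo compound and in the product.

How many atoms does the saddle point bring into its ring? C5, N2, N7, C3 and C4 form a ring of five atoms there.

What is new in the product? The product `CC[C@@H:5]1[N:2]=[N:7][C:3](C(F)(F)F)=[C:4]1C(=O)OC` is a neutral ring of five atoms, drawn without formal charges. C5 is now a stereocentre bearing the hydrogen and the ethyl group, while the ester on C4 and the trifluoromethyl group on C3 stand on the ring's carbon-carbon double bond.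

Counted from the complex of the two partners: electronic energies, gas phase, geometries from B3LYP-D3(BJ)/def2-SVP throughout. The two molecules first bind to a complex that lies 8.0 kcal/mol below them at B3LYP-D3(BJ)/def2-SVP; from the separated molecules the saddle point stands at 0.8 kcal/mol: the barriers here count from the complex, where the climb starts. The depth of the complex is no sharp number here: in a double-zeta basis close partners borrow each other's basis functions, and that lowers both the complex and the transition state by a few kcal/mol against the separated molecules.

Between B3LYP-D3(BJ)/def2-SVP and ωB97M-V/def2-TZVP this step's barrier moves by +0.4 kcal/mol: from 8.8 kcal/mol to 9.2 kcal/mol. For that change the class's median is +1.9 kcal/mol over 248 steps computed alike; eight of ten lie between +0.7 kcal/mol and +3.3 kcal/mol; this step lies under the lower end of that span. For a next step of this class computed alike: add the class's median to the barrier at B3LYP-D3(BJ)/def2-SVP and allow for 1.4 kcal/mol: in eight of ten or more of these steps the sum lay that near the barrier at ωB97M-V/def2-TZVP. For this step the sum is 10.7 kcal/mol and the barrier at ωB97M-V/def2-TZVP 9.2 kcal/mol: 1.5 kcal/mol apart, outside the allowance; without the median added the miss is 0.4 kcal/mol; this step is itself among the 248 steps counted.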